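The ring of atoms in which the bonds change is the thing to find in this reaction: `C[C:4](C#N)=[N+:9]=[N-:3].CS(=O)(=O)[C:5]#[N:8]>>CS(=O)(=O)[C:5]1=[N:8][N:3]=[N:9][C@:4]1(C)C#N`.

The step drawn here, read from left to right, is a 1,3-dipolar cycloaddition of a diazo compound to a nitrile.

Which atoms make up that ring? At the saddle point the reacting atoms form a ring of five atoms: C4, N9 and N3 from the diazo compound, N8 and C5 from the nitrile.

What does the diazo compound bring? In `C[C:4](C#N)=[N+:9]=[N-:3]`, C4 is the diazo carbon. It bears a methyl group and a cyano group, and a double bond joins it to N9. N9 carries the formal positive charge, and the terminal N3 carries the formal negative charge. The cyano group on C4 is drawn unchanged on both sides of the arrow.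

What does the nitrile bring? In `CS(=O)(=O)[C:5]#[N:8]`, a triple bond joins C5 to N8. C5 also bears a methanesulfonyl group, and N8 bears nothing else.

Which bonds are new? Two bonds form. C4-C5 joins the two carbons, and N3-N8 joins the two terminal nitrogens.

Which drawn bonds change their order? C4-N9 drops to a single bond, and C5-N8 drops to a double bond. N9 and N3 are drawn with a double bond on both sides of the arrow.

What is new in the product? The new ring of `C[C@:4]1(C#N)[N:9]=[N:3][N:8]=[C:5]1S(C)(=O)=O` holds two carbons and three nitrogens and carries no formal charge. C4 is now a stereocentre, with single bonds to the methyl group, the cyano group, N9 and C5.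

In this class two molecules meet at the saddle point; level, geometries and harmonic frequencies: B3LYP-D3(BJ)/def2-SVP, gas phase; both barriers count from the separated molecules. Vibrations keep half a quantum each even at absolute zero: the zero-point energy; its change on the way to the saddle point goes into the barrier. In electronic energy 5.2 kcal/mol, with zero-point energy 6.2 kcal/mol: this reaction's correction comes to +1.0 kcal/mol. Four in five of 47 counted reactions of the class show a correction from +0.9 kcal/mol to +1.8 kcal/mol, median +1.4 kcal/mol. What to try on a further reaction of the class: add 1.4 kcal/mol, allow a margin of 0.5 kcal/mol; at least four cases in five stayed inside that. This reaction's own sum, 6.6 kcal/mol, misses the computed 6.2 kcal/mol by 0.4 kcal/mol: inside the margin.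

How often such an estimate holds was counted on some computed cases of the class; for further cases it may hold less often.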